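`C[CH:5]=[N+:2]=[N-:7].CC(=O)O[CH:6]=[C:9](C)C`

At what point on its path does the saddle point of this addition of diazoethane to an enol acetate lie, and where does that place the step among others of its class?

The ring in which the bonds change holds five atoms at the saddle point, C5, N2 and N7 from the diazo compound and C6 and C9 from the alkene, and the reaction as drawn is `C[CH:5]=[N+:2]=[N-:7].CC(=O)O[CH:6]=[C:9](C)C>>CC(=O)O[C@@H:6]1[C@@H:5](C)[N:2]=[N:7][C:9]1(C)C`. The step drawn here, read from left to right, is a 1,3-dipolar cycloaddition of a diazo compound to an alkene.

The diazo compound is diazoethane, `C[CH:5]=[N+:2]=[N-:7]`. Its chain runs from C5 through N2 to N7. C5 is the carbon end: it bears a methyl group and one hydrogen and is doubly bonded to N2. N2 is the central nitrogen and carries the formal positive charge, and N7 is the terminal nitrogen and carries the formal negative charge. The alkene is an enol acetate, `CC(=O)O[CH:6]=[C:9](C)C`. Its double bond joins C6 to C9. C6 bears one hydrogen and the oxygen of the acetate group, and that oxygen links C6 to the carbonyl carbon of the ester group. C9 bears two methyl groups and no hydrogen.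

Two bonds form between the partners. C5-C6 joins the carbon end of the diazo compound to the alkene carbon that bears the acetate oxygen, and N7-C9 joins the terminal nitrogen to the alkene carbon that bears the two methyl groups. C5-N2 drops to a single bond, and C6-C9 drops to a single bond. C5 is joined to C6 and N7 to C9, so a ring closes, and the product is `CC(=O)O[C@@H:6]1[C@@H:5](C)[N:2]=[N:7][C:9]1(C)C`, with no formal charge on N2 or N7. In it, C5 holds its methyl group and its hydrogen, C6 holds the acetate oxygen and its hydrogen, and C9 holds its two methyl groups beside N7. The methyl group of the diazo compound and the acetate group stand on neighbouring ring atoms, C5 and C6. Both of these carbons are drawn as stereocentres, each with a defined configuration.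

How far a bond has come means the share that it has made of its change in Wiberg bond order between the path's two ends; energies are electronic, at B3LYP-D3(BJ)/def2-SVP, in the gas phase, counted from the complex of the two partners. 18.4 kcal/mol up to the saddle point, -27.6 kcal/mol from end to end of the path. The saddle point has C5-C6 at 2.24 Å (bond order 0.34) and N7-C9 at 2.29 Å (bond order 0.28). 32%: so far, on the mean, the two forming bonds have come at the saddle point; over 657 steps of the class, computed alike, the median is 34%, and the middle eight tenths run from 27% to 39%: this step lies inside that span. Up to a reaction energy of -23.3 kcal/mol, their median, these steps make up the more downhill half, with saddle points at a median of 32%; the other half at 37%: in this class the bonds have come less far at the saddle points of the more downhill steps; this step is of the more downhill half. Beside two other classes computed alike, from the most downhill on, each with its median reaction energy and the median of how far the bonds have come at its saddle points: a Diels-Alder reaction, 3,848 steps: -34.9 kcal/mol, 35%; this step's class, 657 steps: -23.3 kcal/mol, 34%; a 1,3-dipolar cycloaddition of nitrous oxide to an alkene, 71 steps: +0.9 kcal/mol, 42%. A next step of this step's class has 7 points to allow for around the class's median: eight of ten or more of its steps keep within that; less far the more downhill that next step is. B3LYP-D3(BJ)/def2-SVP puts this step's reaction energy too high: on the same geometries ωB97M-V/def2-TZVP gives -37.4 kcal/mol. At ωB97M-V/def2-TZVP the median reaction energy for this step's class would be about -31 kcal/mol in place of -23.3 kcal/mol. At ωB97M-V/def2-TZVP the median reaction energy for the 1,3-dipolar cycloaddition of nitrous oxide to an alkene would be about -5 kcal/mol in place of +0.9 kcal/mol, so over half of the steps counted for it are downhill, not uphill.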